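Question: in `COC(=O)C[C:6]1=[C:7](C)[N:1](C)[C:9](=[O:4])[C:5]1=O>>COC(=O)C[C:6](/[C:7](C)=[N:1]/C)=[C:5]=O.[C-:9]#[O+:4]`, which bonds have to be made and which broken, between which labelled atoms, and what is each molecule on the two sides?

The step drawn here, read from left to right, is a loss of carbon monoxide from a pyrrole-2,3-dione to an imidoylketene.

Two bonds break, N1-C9 and C9-C5, and both belong to C9; the right side holds no bond between atoms that stand apart on the left. The reactant is a five-membered ring with one nitrogen and two neighbouring carbonyl groups. Its ring runs N1, C9, C5, C6, C7 and back to N1, with the ring double bond between C6 and C7. C9 carries O4 as an amide carbonyl, and C5 carries a ketone oxygen. N1 and C7 each bear a methyl group, and C6 bears a methylene group that leads to the methyl ester. The right side holds two molecules. The small one is carbon monoxide, made of C9 and O4 alone, with a formal negative charge on C9 and a formal positive charge on O4; C9-O4 rises to a triple bond. The large one is an open chain. In it N1-C7 rises to a double bond, which makes an imine, and C6-C7 drops to a single bond. C5-C6 rises to a double bond, and C5 is now the central carbon of the ketene, doubly bonded to C6 and to its oxygen.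

Each reaction energy is taken between the separate, relaxed molecules of the two sides; the geometries come from B3LYP-D3(BJ)/def2-SVP and stay the same at both levels; all energies are electronic energies in the gas phase. From B3LYP/def2-SVP to B3LYP-D3(BJ)/def2-SVP this step's reaction energy goes from 40.5 kcal/mol to 44.3 kcal/mol, a shift of +3.8 kcal/mol. Among the 226 steps counted for this class, the shift has a median of +3.9 kcal/mol, eight of ten from +3.4 kcal/mol to +4.2 kcal/mol; among those counted, this step lies inside that span. Given a further step of the class, the reaction energy at B3LYP-D3(BJ)/def2-SVP is estimated as the one at B3LYP/def2-SVP plus 3.9 kcal/mol, allowing 0.5 kcal/mol (how far that span reaches from its median); that margin is on the change of level alone. Applied to this step, the rule turns 40.5 kcal/mol into 44.4 kcal/mol (plus 3.9 kcal/mol), where B3LYP-D3(BJ)/def2-SVP gives 44.3 kcal/mol; the two values lie 0.1 kcal/mol apart, inside the margin. On the same geometries the more reliable ωB97M-V/def2-TZVP gives this step a reaction energy of +33.2 kcal/mol.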